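Let us start with what is drawn on the board. The ring partner `Cl[c:1]1[cH:8][cH:4][cH:3]o1` is a five-membered ring with one oxygen, and the chlorine sits on C1, right beside that oxygen. At the other side of the oxygen stands C3, which bears only a hydrogen. The second partner `[CH2:2]=[CH:9]C(=O)OC` has its methyl ester group on C9, and C2 is a plain methylene end.

Two bonds form, C1-C9 and C3-C2. In the ring, C1-C8 drops to a single bond, C4-C3 drops to a single bond, and C8-C4 rises to a double bond. In the other partner, C9-C2 drops to a single bond. The reacting atoms make a ring of six atoms at the saddle point, endo and s-cis, and the product `COC(=O)[C@H]1C[C@H]2C=C[C@]1(Cl)O2` keeps the oxygen as a bridge.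

What would one expect for the energies from this alone? The forecaster reasoned that the ester group helps the alkene as a partner. It reasoned that the ring gives up a special stabilisation on reacting, so the climb should exceed that of an open-chain diene. The chlorine at the bond-forming end was thought to add to the cost. For the reaction energy, the forecaster argued that two new single bonds replace two pi bonds, but that the lost ring stabilisation and the bridged skeleton should take back part of this gain.

Now we need a convention: unless something else is named, an energy here is an electronic energy at ωB97M-V/def2-TZVP on geometries from B3LYP-D3(BJ)/def2-SVP in the gas phase, and a barrier is counted from the separated molecules. For this saddle point we then find a 16.8 kcal/mol barrier in electronic energy above the separated molecules at ωB97M-V/def2-TZVP//B3LYP-D3(BJ)/def2-SVP in the gas phase. On the height of the climb, the blind forecast of 19.5 kcal/mol for the barrier in electronic energy above the separated molecules at ωB97M-V/def2-TZVP//B3LYP-D3(BJ)/def2-SVP in the gas phase was 2.7 kcal/mol too high. Across the step as a whole the calculation gives a reaction energy in electronic energy between the separate, relaxed molecules of the two sides at ωB97M-V/def2-TZVP//B3LYP-D3(BJ)/def2-SVP in the gas phase that comes to -17.0 kcal/mol. The blind forecast of -13.0 kcal/mol for the reaction energy in electronic energy between the separate, relaxed molecules of the two sides at ωB97M-V/def2-TZVP//B3LYP-D3(BJ)/def2-SVP in the gas phase was 4.0 kcal/mol too high.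

We keep the geometries and go through the other levels: with the saddle point and the minima on both sides kept as optimised at B3LYP-D3(BJ)/def2-SVP, the barrier in electronic energy above the separated molecules in the gas phase comes to 12.6 kcal/mol at B3LYP-D3(BJ)/def2-SVP, 12.0 kcal/mol at B3LYP-D3(BJ)/6-31G(d), 14.4 kcal/mol at M06-2X/6-311+G(d,p), 13.5 kcal/mol at M06-2X/6-31G(d) and 16.8 kcal/mol at ωB97M-V/def2-TZVP. Next we set each against the geometry's own level. In electronic energy in the gas phase, the change from B3LYP-D3(BJ)/def2-SVP to B3LYP-D3(BJ)/6-31G(d)//B3LYP-D3(BJ)/def2-SVP moves the barrier, counted from the separated molecules, by 0.6 kcal/mol, which counts as about the same. In electronic energy in the gas phase, the change from B3LYP-D3(BJ)/def2-SVP to M06-2X/6-31G(d)//B3LYP-D3(BJ)/def2-SVP moves the barrier, counted from the separated molecules, by 0.9 kcal/mol, which counts as about the same. In electronic energy in the gas phase, the change from B3LYP-D3(BJ)/def2-SVP to M06-2X/6-311+G(d,p)//B3LYP-D3(BJ)/def2-SVP raises the barrier, counted from the separated molecules, by 1.8 kcal/mol.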